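At the reactant end of the path, before any bond has started to change, two partners are present, and the reaction as drawn is `CC(C)([N+](=O)[O-])[C:2]#[CH:1].C[S:6][OH:4]>>CC(C)([N+](=O)[O-])[C:2](=[CH2:1])[S@@:6](C)=[O:4]`. As drawn, from left to right, this step is a syn addition of a sulfenic acid to an alkyne over five centres, giving the vinyl sulfoxide.

Read the left side atom by atom. In the first partner, C1 carries one hydrogen and is joined by a triple bond to C2, and C2 carries a carbon that bears two methyl groups and a nitro group. In the second partner, S6 carries a methyl group and O4, and O4 carries H4. Now read the right side. C1 carries two hydrogens, one of them the former H4. S6 stands on C2, and it carries the methyl group and O4 as well. So two bonds form, C1-H4 and C2-S6, and one breaks, O4-H4. C1-C2 is drawn triple on the left and double on the right, and O4-S6 single on the left and double on the right.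

The atoms to watch are H4, which passes from O4 to C1, and S6, which gains C2 as a neighbour. Energies are given in electronic energy at B3LYP-D3(BJ)/def2-SVP in the gas phase, unless something else is named, and a barrier is counted from the complex of the two partners. The bond orders are of Wiberg's kind, in the IAO basis and the charges are IAO charges. What separates H4 from C1, H4 from O4 and S6 from C2 at a point on the climb? On the computed path, once 24% of the stretch of the path in which the bonds change lies behind, the electronic energy at B3LYP-D3(BJ)/def2-SVP in the gas phase has come to 11.3 kcal/mol above the complex of the two partners; C1-H4 measures 1.82 Å (bond order 0.09), C2-S6 measures 2.65 Å (0.14), O4-H4 measures 1.00 Å (0.77).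

The next matter is the top of the profile. Where does the transition state lie? The transition state lies at 56% of the stretch of the path in which the bonds change.

How high does it stand? The climb to it comes out as a barrier of 16.0 kcal/mol in electronic energy above the complex of the two partners at B3LYP-D3(BJ)/def2-SVP in the gas phase. Beside it stands a barrier of 18.0 kcal/mol in electronic energy above the complex of the two partners at ωB97M-V/def2-TZVP//B3LYP-D3(BJ)/def2-SVP in the gas phase.

How far have the bond changes come at that saddle point? Judged by how far the bond changes have come at the transition state, 38% on average (under 40% early, over 60% late), the transition state is early; the per cent of the stretch says where it lies on the way, which is another measure. Along the path the bonds change in one stage.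

Beyond the saddle point the atom to look at is again H4, with S6 beside it. What are the distances from H4 to C1 and O4, and from S6 to C2, on the descent? In the calculation, once 75% of the stretch of the path in which the bonds change lies behind, the electronic energy at B3LYP-D3(BJ)/def2-SVP in the gas phase has come to 3.9 kcal/mol above the complex of the two partners; C1-H4 measures 1.13 Å (bond order 0.79), C2-S6 measures 2.24 Å (0.63), O4-H4 measures 1.63 Å (0.13).

From the point at 75% of that stretch the energy has 18.6 kcal/mol yet to fall to the minimum at the product end of the path. The calculation gives the step a reaction energy in electronic energy between the minima at the two ends of the path at B3LYP-D3(BJ)/def2-SVP in the gas phase that comes to -14.7 kcal/mol. The def2-SVP basis is too small for the bonds of oxidised sulfur. On the same geometries the more reliable ωB97M-V/def2-TZVP gives this step a reaction energy of -23.0 kcal/mol.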